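Question: for the rearrangement `CC[C:5]1([O:8]C)[O:6][CH:2]1O>>CC[C:5](=[O:6])[CH:2](O)[O:8]C`, what would a reader of the structures alone forecast for the transition state and the barrier, and what does the calculation give?

The forecaster could see the two drawn structures, the list of bonds that change, and the method and medium that were asked about. It could see no geometry of the saddle point, no bond order and no energy.

The structures themselves say this. The reactant `CC[C:5]1([O:8]C)[O:6][CH:2]1O` holds a three-membered ring made of C5, O6 and C2. C5 bears an ethyl group and the methoxy oxygen O8, and C2 bears a hydroxyl group and a hydrogen. In the product `CC[C:5](=[O:6])[CH:2](O)[O:8]C` the ring is gone. C2-O6 breaks, C5-O8 breaks, C2-O8 forms, and C5-O6 rises to a double bond. The methoxy group thus sits on C5 in the reactant and on C2 in the product, and the four reacting atoms form a ring of four at the transition state.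

The forecaster reasoned that all of this would have to happen within one molecule in a single transition state, since no acid or outside nucleophile is at hand. It thought that the opening of the ring at C2-O6 would be the triggering event. The forecaster argued that the hydroxyl lone pair on C2 could steady positive charge there, so that this bond should be strongly stretched at the transition state. The forecaster pictured O8 bridging the two carbons through its lone pairs, so that C5-O8 would be only beginning to lengthen. It expected the product to be the more stable side, with the ring opened and a carbonyl group made. The forecaster judged that cleaving a carbon-oxygen bond unaided in the gas phase should be costly even with lone-pair help, and it guessed the barrier on those grounds. The forecaster concluded that the transition state would be central.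

Now the calculation, beginning with geometry. The saddle point shows 1.64 Å for C5-O8 and 2.18 Å for C2-O6 and 2.16 Å for C2-O8 at the transition state. For the electronic side, by bond order is meant the Wiberg bond order in the IAO basis, by charge the IAO charge, at B3LYP-D3(BJ)/def2-SVP on the data set's geometries. At the saddle point the calculation gives a bond order of 0.59 for C5-O8 at the transition state, a bond order of 0.27 for C2-O6 and a bond order of 0.25 for C2-O8. The bond between C5 and the former ring oxygen comes out with a bond order of 1.34 for C5-O6. On how far each breaking bond has come: C2-O6 stands at 77% of its change in bond order, and C5-O8 stands at 41% of its change in bond order. For the forming bond, C2-O8 stands at 22% of its change in bond order. Over the set, on average the three forming and breaking bonds stand at 47% of their change in bond order. The charges that the calculation gives are C2 with a charge of 0.23 e and O6 with a charge of -0.57 e.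

The energies need a convention: what follows is electronic energy at B3LYP-D3/TZVP in the gas phase wherever nothing else is named, with each barrier counted from the reactant as the data set optimised it on its own. The saddle point and the energies, at B3LYP-D3/TZVP, come from the RGD1 data set, which assigned the saddle point to this reaction with a trained classifier and reports no path followed from it at a DFT level; ours, on the data set's geometries, are the bond orders and charges, at B3LYP-D3(BJ)/def2-SVP. The data set lists this step in the opposite direction: the side told here as the reactant is the one that it lists as the product, and the barrier told here is counted from the data set's own energies of the saddle point and of that side. The calculation gives a barrier of 41.9 kcal/mol in electronic energy at B3LYP-D3/TZVP in the gas phase (above the reactant as the data set optimised it on its own). Between the two sides it gives a -23.8 kcal/mol reaction energy in electronic energy at B3LYP-D3/TZVP in the gas phase (between the molecules of the two sides, each as the data set optimised it on its own). For the way back it gives a reverse barrier in electronic energy at B3LYP-D3/TZVP in the gas phase (above the product as the data set optimised it on its own) that comes to 65.7 kcal/mol.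

The verdicts come item by item. On the bond from C5 to the methoxy oxygen: the blind forecast of 1.62 Å for C5-O8 at the transition state came out 0.02 Å too short, which counts as a hit. On the ring bond at C2: the forecast of 2.05 Å for C2-O6 came out 0.13 Å too short, which counts as a hit. On the look of the transition state: the blind forecast that the transition state would be central holds: the transition state is central. On the height of the barrier: the blind forecast of 29.0 kcal/mol for the barrier in electronic energy at B3LYP-D3/TZVP in the gas phase (above the reactant as the data set optimised it on its own) came out 12.9 kcal/mol too low.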